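`Cl[C:3]#[N+:7][N-:5]c1ccccc1.CO[C:8]#[CH:6]`

Notes to self on this step. Start from the ring of five atoms in which the bonds change: C3, N7, N5, C8 and C6. The reaction as drawn: `Cl[C:3]#[N+:7][N-:5]c1ccccc1.CO[C:8]#[CH:6]>>CO[c:8]1[n:5](-c2ccccc2)[n:7][c:3](Cl)[cH:6]1`. As drawn, from left to right, this step is a 1,3-dipolar cycloaddition of a nitrile imine to an alkyne.

Left side. In `Cl[C:3]#[N+:7][N-:5]c1ccccc1` the chain runs from chlorine to C3, from C3 to N7 and from N7 to N5, and N5 carries the phenyl ring. The drawing has a triple bond between C3 and N7, a formal plus on N7 and a formal minus on N5. N7 stands in the middle of that chain, so its two ends are C3 and N5. In `[CH:6]#[C:8]OC` C8 carries the methoxy group, C6 carries the hydrogen, and a triple bond joins C8 and C6. Those two carbons are the ends of the other partner.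

Right side: `CO[c:8]1[cH:6][c:3](Cl)[n:7][n:5]1-c1ccccc1`. Each end of the chain has picked up one end of the alkyne. Two bonds form, C3-C6 and N5-C8, and that closes the ring. Chlorine stays on C3, the methoxy group on C8, the phenyl ring on N5 and the hydrogen on C6. C3-N7, N7-N5 and C6-C8 remain in the ring. The pairing puts the chlorine-bearing carbon beside the hydrogen-bearing carbon, and the phenyl-bearing nitrogen beside the methoxy-bearing carbon.

For the bookkeeping, by bond order is meant the Wiberg bond order in the IAO basis, by charge the IAO charge. Also, the level is B3LYP-D3(BJ)/def2-SVP in the gas phase, the energies are given in electronic energy and a barrier is counted from the complex of the two partners, unless something else is named.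

The pairs to watch along the path are C3 with C6 and N5 with C8. Where do these four atoms stand near the start of the stretch? At 1% of the stretch of the path in which the bonds change, the electronic energy at B3LYP-D3(BJ)/def2-SVP in the gas phase is 6.5 kcal/mol above the complex of the two partners, with C3-C6 at 2.66 Å (bond order 0.07), N5-C8 at 2.63 Å (0.06).

Where does the transition state lie? The transition state comes at 17% of the stretch of the path in which the bonds change.

How high is the barrier there? The climb comes out as a 7.5 kcal/mol barrier at B3LYP-D3(BJ)/def2-SVP in the gas phase, in electronic energy, above the complex of the two partners. Beside it stands a 9.9 kcal/mol barrier at ωB97M-V/def2-TZVP//B3LYP-D3(BJ)/def2-SVP in the gas phase, in electronic energy, above the complex of the two partners.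

How far have the two forming bonds come at that saddle point? The two forming bonds have made 12% of their change in bond order at the transition state, on average: by that measure (under 40% early, over 60% late) it is early; where it lies on the way, in per cent of the stretch, is another measure. Along the path the bonds change in one stage.

On the other side of the transition state, how long are C3-C6 and N5-C8, and what are their bond orders? At 75% of the stretch of the path in which the bonds change, the electronic energy at B3LYP-D3(BJ)/def2-SVP in the gas phase is 52.2 kcal/mol below the complex of the two partners, with C3-C6 at 1.64 Å (bond order 1.03), N5-C8 at 1.76 Å (0.84).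

The path goes on beyond the point at 75% of that stretch: the energy there is still 62.1 kcal/mol above the minimum at the product end of the path. For the step as a whole the calculation gives a -114.3 kcal/mol reaction energy at B3LYP-D3(BJ)/def2-SVP in the gas phase, in electronic energy, between the minima at the two ends of the path.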